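Let us put on the board what the forecaster could see, and what not. It had the drawn structures, the list of bonds that change, the level and the medium. It had no energy, no length and no bond order from the calculation.

The structures first. The reactant is `C[O:6][CH:5](C)[CH3:4]`, an ether in which C5 carries the oxygen O6, the hydrogen H5, the methyl carbon C4 and a further methyl group. With labels the step is `C[O:6][CH:5](C)[CH3:4]>>C[O+:6]=[C-:5]C.[CH4:4]`. C5-H5 breaks and C5-C4 breaks, both at one carbon, and C4-H5 forms, so methane `[CH4:4]` leaves. What stays is `C[C-:5]=[O+:6]C`, where C5 keeps the oxygen and one methyl group as its only neighbours. C5, C4 and H5 make up a three-membered ring at the transition state, and O6 stands outside that ring.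

Now the forecast. The forecaster reasoned that giving up two bonds at a single carbon in one motion would be very costly. It reasoned that the same loss of methane from a plain hydrocarbon would cost still more, and that the oxygen lone pair should take away a part of that cost by supporting the carbon left behind. That was how the forecaster thought its way to a barrier. The forecaster concluded that the transition state would be late, with methane almost put together. The forecaster pictured H5 between the two carbons and expected C5-H5 to be stretched well past a normal bond. It thought that C5-C4 should be largely gone, with the methyl group all but detached.

We turn to the optimised saddle point and begin with geometry. The hydrogen starts with C5-H5 at 1.11 Å at the reactant end of the path, and the saddle point has C5-H5 at 1.21 Å at the transition state. On this bond to hydrogen, the forecast of 1.45 Å for C5-H5 is 0.24 Å longer than the calculated value. The partner contact is there as well: C5-H5 at the transition state, 1.21 Å, is shorter than C4-H5, 1.46 Å.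

Next the bond between the two carbons. We go from C5-C4 at 1.53 Å at the reactant end of the path to C5-C4 at 2.31 Å at the transition state. The forecast of 2.20 Å for C5-C4 is 0.11 Å shorter than the calculated value and counts as a hit.

Before we ask how much bonding has changed we need a convention: charges are IAO charges and bond orders are Wiberg bond orders in the IAO basis, at B3LYP-D3(BJ)/def2-SVP. The ring then shows a bond order of 0.64 for C5-H5 at the transition state and a bond order of 0.55 for C5-C4, and the new contact shows a bond order of 0.30 for C4-H5. Outside the ring we find a bond order of 1.18 for O6-C5. Expressed as progress, C5-H5 has covered 31% of the way to its product bond order, and C5-C4 has covered 46% of the way to its product bond order. For the bond to the leaving carbon, C4-H5 has covered 31% of the way to its product bond order. As a mean, the three forming and breaking bonds have made 36% of their change in bond order on average. Where does that place the saddle point on the path? The blind forecast that the transition state would be late does not hold: the saddle point is early.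

What remains is the height. For the energies, barriers are counted from the minimum at the reactant end of the path; unless something else is named they are given in electronic energy, in the gas phase, at ωB97M-V/def2-TZVP//B3LYP-D3(BJ)/def2-SVP. The geometry level itself gives an 81.9 kcal/mol barrier in electronic energy above the minimum at the reactant end of the path at B3LYP-D3(BJ)/def2-SVP in the gas phase. A second functional on the same structures returns an 87.3 kcal/mol barrier in electronic energy above the minimum at the reactant end of the path at M06-2X/def2-TZVP//B3LYP-D3(BJ)/def2-SVP in the gas phase. The far end of the path lies at a 57.4 kcal/mol reaction energy in electronic energy between the minima at the two ends of the path at ωB97M-V/def2-TZVP//B3LYP-D3(BJ)/def2-SVP in the gas phase. The third functional on these structures yields an 86.5 kcal/mol barrier in electronic energy above the minimum at the reactant end of the path at ωB97M-V/def2-TZVP//B3LYP-D3(BJ)/def2-SVP in the gas phase. For this climb, the blind forecast of 78.0 kcal/mol for the barrier in electronic energy above the minimum at the reactant end of the path at ωB97M-V/def2-TZVP//B3LYP-D3(BJ)/def2-SVP in the gas phase lies 8.5 kcal/mol under the calculated value.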